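Groups on the reacting atoms, read off `C[C:9]1=[C:8]([N+](=O)[O-])[C:5](=[O:3])[C:1](=[O:2])[O:10]1`: C8 carries the nitro group, C9 carries a methyl group, C5 carries O3 as a ketone oxygen, and C1 carries O2 as the carbonyl oxygen of the ring ester. The reactant is a five-membered ring. Going round it: O10, C9, C8, C5, C1, and back to O10. Note to self: C9 and C8 are the ring's carbon-carbon double bond, with the methyl group on one end and the nitro group on the other. C5 and C1 are two carbonyl carbons bonded directly to each other, and C5 is next to the nitro-bearing C8. O10 is next to the methyl-bearing C9, and it is the ring oxygen that ties C1 back to C9. Neither C8 nor C9 has a hydrogen on it.

The whole step with labels: `C[C:9]1=[C:8]([N+](=O)[O-])[C:5](=[O:3])[C:1](=[O:2])[O:10]1>>C[C:9]([C:8]([N+](=O)[O-])=[C:5]=[O:3])=[O:10].[C-:1]#[O+:2]`. The step drawn here, read from left to right, is a loss of carbon monoxide from a furan-2,3-dione to an alpha-oxoketene.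

Now the bookkeeping, atom by atom. O10-C1 breaks, and that opens the ring. C1-C5 breaks in the same step, and C1 then has neither of its ring neighbours, keeping O2 alone. Two bonds break, and nothing new joins atoms that weren't already bonded. The small product is `[C-:1]#[O+:2]`: just C1 and O2, with C1-O2 going from the double bond of the ester carbonyl to the triple bond drawn for carbon monoxide. Everything else stays in one open chain, `C[C:9](=[O:10])[C:8](=[C:5]=[O:3])[N+](=O)[O-]`, with no ring left. O10-C9 rises to a double bond, so O10 ends as a ketone oxygen on C9, with the methyl group still attached. C8-C9 drops to a single bond. C5-C8 rises to a double bond, and C5, with O3 still on it, becomes the central carbon of the ketene unit, doubly bonded on both sides. C8 ends up holding three things: the nitro group, the ketene carbon C5 and the ketone carbon C9. Neither the methyl group nor the nitro group changes a bond of its own.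

Energies are electronic, at B3LYP-D3(BJ)/def2-SVP in the gas phase, counted from the minimum at the reactant end of the path; how far a bond has come means the share made of its change in Wiberg bond order between the path's two ends. 27.3 kcal/mol is the barrier, +16.3 kcal/mol the reaction energy. The saddle point in numbers: O10-C1 2.16 Å (bond order 0.19) and C1-C5 2.20 Å (bond order 0.27). At the saddle point the two breaking bonds have come 75% of their way on the mean; its class, 158 steps computed alike, has a median of 69%, with eight of ten from 65% to 74%: this step lies at the upper edge of that span, within a point of its end. Halved at the median of their reaction energies, +18.8 kcal/mol, these steps show a median of 67% at the saddle points of the less uphill half and of 72% in the other half: in this class the bonds have come less far at the saddle points of the less uphill steps; this step is of the less uphill half. Three classes computed alike, in the order of their median reaction energies, each with that median and with the median of how far the bonds have come at its saddle points: a 1,3-dipolar cycloaddition of an azide to an alkyne, 145 steps: -66.6 kcal/mol, 22%; a hetero-Diels-Alder reaction of a heterodiene with an alkene, 165 steps: -29.0 kcal/mol, 35%; this step's class, 158 steps: +18.8 kcal/mol, 69%. In 78 of every 100 steps of this step's class the bond that stands in O10-C1's place is further along at the saddle point than the one in C1-C5's, in 0 the other way round; in 22 the two are level or no call can be made; for this step no call can be made. Within 5 points of the median of this step's class: there lie eight of ten or more of its steps, and so much a next step of the class has to allow for; less far the less uphill that next step is.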